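In `FC(F)(F)[C:5]#[N+:2][O-:8].CN(C)C(=O)[C:3]#[N:4]>>CN(C)C(=O)[c:3]1[o:8][n:2][c:5](C(F)(F)F)[n:4]1` the bonds you have to make are C5-N4 and O8-C3, and the triple bonds C5-N2 and N4-C3 each drop to a double bond. The step drawn here, read from left to right, is a 1,3-dipolar cycloaddition of a nitrile oxide to a nitrile. What are the two molecules? The nitrile oxide is `[O-:8][N+:2]#[C:5]C(F)(F)F`. Its reacting chain runs C5, N2, O8, with a formal plus charge on N2 and a formal minus charge on O8, and C5 is triple-bonded to N2. What sits on C5? A trifluoromethyl group, three fluorines on one carbon. The nitrile is `CN(C)C(=O)[C:3]#[N:4]`. Its C3 is triple-bonded to N4 and carries the dimethylamide group, a carbonyl carbon whose nitrogen bears two methyl groups. So which ends meet? Each end of the dipole, C5 and O8, has to reach one atom of the triple bond in the other molecule: C5 meets N4, and O8 meets C3. Read that pairing with care: as drawn, the oxygen end goes to the carbon that bears the amide, and the carbon end goes to the nitrile nitrogen. N2 and O8 stay bonded to each other, and the drawn structures show a single bond between them on both sides. No atom leaves, and every atom of both molecules ends up in the one product, `CN(C)C(=O)[c:3]1[n:4][c:5](C(F)(F)F)[n:2][o:8]1`. What is new there? A five-membered ring, closed through the two new bonds, with O8 and N2 as neighbours in it. C3 now bears the dimethylamide group, and C5 bears the trifluoromethyl group. The formal charges of the nitrile oxide are gone. Geometries from B3LYP-D3(BJ)/def2-SVP; on them electronic energies in the gas phase, barriers from the separated molecules. From M06-2X/def2-TZVP to ωB97M-V/def2-TZVP this step's barrier goes from 14.9 kcal/mol to 12.4 kcal/mol: by -2.5 kcal/mol. That move has a median of -2.9 kcal/mol in its class (32 steps computed alike) and runs from -3.2 kcal/mol to -2.4 kcal/mol in eight of ten: this step lies inside that span. A next step of this class computed alike: its barrier at M06-2X/def2-TZVP plus the class's median, give or take 0.5 kcal/mol, is what to expect at ωB97M-V/def2-TZVP: it held in eight of ten or more of these steps. For this step the sum is 12.0 kcal/mol and the barrier at ωB97M-V/def2-TZVP 12.4 kcal/mol: 0.4 kcal/mol apart, within the allowance; taken as it is, the barrier at M06-2X/def2-TZVP misses that at ωB97M-V/def2-TZVP by 2.5 kcal/mol; this step is itself among the 32 steps counted.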